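Note to self, start from the groups on the reacting atoms, as drawn: `FC(F)(F)c1ccc(/[CH:3]=[CH:1]/[CH2:6][B:9]2OCCO2)cc1>>FC(F)(F)c1ccc([C@H:3]([CH:1]=[CH2:6])[B:9]2OCCO2)cc1`. As drawn, from left to right, this step is a 1,3-borotropic shift of an allylboron compound.

On the left, C3 carries one hydrogen and a benzene ring with a trifluoromethyl group para to the point of attachment. C3 is doubly bonded to C1, which carries one hydrogen and the methylene carbon C6. Across that double bond, the benzene ring on C3 and the carbon C6 on C1 are drawn trans. C6 carries two hydrogens and is bonded to the boron atom B9. B9 sits in a five-membered ring made of boron, two oxygens and two methylene carbons. Its three neighbours as drawn are C6 and those two oxygens, and the molecule carries no formal charge.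

The changes are confined to the chain C3, C1, C6 and the boron atom. B9-C3 forms and B9-C6 breaks, so the boron is attached at the other end of the three-carbon chain. C6-C1 rises to a double bond, and C1-C3 drops to a single bond. The three carbons remain linked in the same sequence, and every hydrogen on them keeps its carbon. The benzene ring with its trifluoromethyl group and the boron ring with its two oxygens are drawn the same on both sides.

What is new in the product sits at the two ends of the chain. C3 now bears four different groups: hydrogen, the benzene ring, the boron ring and a vinyl group made of C1 and C6. It is a stereocentre, drawn with one definite configuration. C6 is now a terminal methylene end, doubly bonded to C1.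

Counted from the reactant at its lowest located minimum; in this class one molecule passes through the saddle point; all at B3LYP-D3(BJ)/def2-SVP, geometries and harmonic frequencies too, as an ideal gas at 298.15 K and 1 atm. The Gibbs free energy of activation is the electronic barrier plus the changes in zero-point energy and thermal enthalpy, plus the entropy term, which is minus the temperature times the change in entropy. A correction of +2.2 kcal/mol leads from 41.8 kcal/mol in electronic energy to 44.0 kcal/mol in free energy. One molecule keeps its translation and nearly all its rotation: the entropy term alone comes to +3.9 kcal/mol. 131 reactions of the class are counted: their median correction is +2.8 kcal/mol, and four of five run from +1.4 kcal/mol to +4.1 kcal/mol; here it lies inside that range. What to try on a further reaction of the class: add 2.8 kcal/mol, allow a margin of 1.4 kcal/mol; at least four cases in five stayed inside that. For this reaction the sum is 44.6 kcal/mol, the computed barrier 44.0 kcal/mol: a gap of 0.6 kcal/mol, inside the margin.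

How often such an estimate holds was counted on some computed cases of the class; for further cases it may hold less often.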